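Which groups sit on or next to the reacting atoms? The reaction as drawn is `C[C:3](=[CH:5][CH-:7][N+:8](c1ccco1)=[CH2:6])[CH3:2]>>C[C:3](/[CH:5]=[CH:7]\[N:8](c1ccco1)[CH3:6])=[CH2:2]`. On the left side N8 carries a furan ring, bonded through the ring carbon next to the ring oxygen, and C3 carries a further methyl group besides the one that holds H2.

As drawn, from left to right, this step is a [1,6] shift of hydrogen from a methyl group, cis to the dipole on the far carbon of the vinyl group, to the methylene end of a vinyl azomethine ylide, giving an N-methyl-1-aminodiene.

What is each molecule? The left side is one molecule with two formal charges, plus on N8 and minus on C7. The right side is one neutral molecule, with no formal charge on N8 or C7, and as drawn C3 and N8 stand cis across C5-C7.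

Which atoms exchange the hydrogen? The two carbons are C2 and C6, and the chain between them has six atoms, counted through C3, C5, C7 and N8.

Which bonds are new on the right, and which are gone? One bond forms, H2-C6, and one breaks, H2-C2. C6 then holds three hydrogens and C2 holds two. C2-C3 rises to a double bond, and C5-C7 rises to a double bond. C3-C5 drops to a single bond, and N8-C6 drops to a single bond.

The class is one in which one molecule becomes another; each reaction energy is the difference between the reactant and the product, each at its lowest located minimum: what the product side has, less what the reactant side has; everything here is at B3LYP-D3(BJ)/def2-SVP in the gas phase, the geometries and harmonic frequencies too.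

For this step the calculation gives a reaction energy of -25.9 kcal/mol in electronic energy and of -24.7 kcal/mol with zero-point energy: its correction is +1.2 kcal/mol.

Zero-point energy is what vibrations hold even at absolute zero, and the correction is its change from the reactant side to the product side; as many molecules leave as entered, and what changes is how stiff the vibrations are.

Over all 17,607 computed steps in which one molecule becomes another, whatever their class, none larger than 26 non-hydrogen atoms, the middle one of the corrections is 0.0 kcal/mol; four in five stay between -0.9 kcal/mol and +1.9 kcal/mol; a step of an unknown class can go by the rule by the count of molecules: its electronic reaction energy alone, with a margin of 1.9 kcal/mol.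

In this class by itself 127 steps are counted: a median correction of +1.0 kcal/mol, with four in five from +0.6 kcal/mol to +1.6 kcal/mol; this step lies inside that range.

The class's rule gives a further step's reaction energy with zero-point energy as its electronic reaction energy plus 1.0 kcal/mol, and its margin is 0.6 kcal/mol, that range's farthest reach from its median, which covers at least four in five of the counted steps; the two margins come from how far the corrections scatter; the error of the level itself is in neither; a class whose margin is over half of its median (0.6 kcal/mol on 1.0 kcal/mol) settles the correction's sign in four cases of five and leaves its size between +0.6 kcal/mol and +1.6 kcal/mol: the sign carries over, the amount does not.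

Worked on this step, the rule by the count of molecules keeps -25.9 kcal/mol; the calculation has -24.7 kcal/mol; the two lie 1.2 kcal/mol apart, inside the count's margin of 1.9 kcal/mol.

By the class's median, -25.9 kcal/mol plus 1.0 kcal/mol, the estimate for this step is -24.9 kcal/mol: a gap of 0.2 kcal/mol to the computed -24.7 kcal/mol, inside the class's margin of 0.6 kcal/mol; the nearer estimate is the class's.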